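Look at the step on the board with me: `C[C:7]1=[C:4](c2ccc(F)cc2)[O:2][C:5](=[O:10])[C:8]1=[O:1]>>C[C:7]([C:4](c1ccc(F)cc1)=[O:2])=[C:8]=[O:1].[C-:5]#[O+:10]`. The forecaster thought at once that the two ring bonds holding C5 should be unequal.

The step drawn here, read from left to right, is a loss of carbon monoxide from a furan-2,3-dione to an alpha-oxoketene.

Read the drawing before going any further. What do you see on the left? You see a five-membered ring made of O2, C5, C8, C7 and C4. C5 carries O10 and C8 carries O1, so the ring holds two neighbouring carbonyl groups. C7 bears a methyl group, C4 bears a fluorophenyl group, and a double bond joins C7 to C4. What do you see on the right? C5 and O10 have left as carbon monoxide. C8 is now the central carbon of the ketene, and O2 is the carbonyl oxygen on C4. Two bonds break, O2-C5 and C5-C8. O2-C4 rises to a double bond, C8-C7 rises to a double bond, C5-O10 rises to a triple bond, and C7-C4 drops to a single bond.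

Which of the two breaking bonds should give way the more easily? The forecaster reasoned that C5-C8 joins two carbonyl carbons and would be the weaker bond. It reasoned that O2-C5 would be an ester-type bond strengthened by lone-pair donation from O2 into the C5 carbonyl. The forecaster concluded that C5-C8 would be stretched a long way at the transition state and that O2-C5 would be stretched only moderately.

How high should the climb be, and where should the transition state stand? The forecaster reasoned that a stable ring with two strong bonds would open and that the products would be a reactive ketene plus carbon monoxide. The step should therefore cost energy overall. The forecaster thought that the conjugated alpha-oxoketene would pay back part of that cost. The forecaster judged the barrier from this balance of cost and payback. The transition state should then stand at the centre of the path.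

So what comes out? Energies are given in electronic energy at B3LYP-D3(BJ)/def2-TZVP//B3LYP-D3(BJ)/def2-SVP in the gas phase, unless something else is named, and a barrier is counted from the minimum at the reactant end of the path. The step as drawn comes with a 19.3 kcal/mol reaction energy in electronic energy between the minima at the two ends of the path at B3LYP-D3(BJ)/def2-TZVP//B3LYP-D3(BJ)/def2-SVP in the gas phase.

And the saddle point itself? Keeping the structures of the saddle point and of the minima on both sides as B3LYP-D3(BJ)/def2-SVP gave them, the barrier in electronic energy above the minimum at the reactant end of the path in the gas phase is 35.8 kcal/mol at B3LYP-D3(BJ)/def2-SVP, 36.3 kcal/mol at M06-2X/6-31G(d), 33.2 kcal/mol at ωB97M-V/def2-TZVP, 34.7 kcal/mol at ωB97X-D/6-311+G(d,p) and 31.5 kcal/mol at B3LYP-D3(BJ)/def2-TZVP. The blind forecast of 32.0 kcal/mol for the barrier in electronic energy above the minimum at the reactant end of the path at B3LYP-D3(BJ)/def2-TZVP//B3LYP-D3(BJ)/def2-SVP in the gas phase came out 0.5 kcal/mol too high, which counts as a hit.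

Now you can take the breaking bonds one at a time, by their lengths. Start with the carbon-oxygen bond: the path opens with an O2-C5 distance of 1.38 Å at the reactant end of the path and arrives at an O2-C5 distance of 2.13 Å at the transition state. The forecast of 1.70 Å for O2-C5 came out 0.43 Å too short.

The carbon-carbon bond comes next, with a C5-C8 distance of 1.55 Å at the reactant end of the path and then a C5-C8 distance of 2.15 Å at the transition state. The forecast of 2.15 Å for C5-C8 came out exactly right, which counts as a hit.

What has happened to the bonding at that point? The bond orders are of Wiberg's kind, in the IAO basis and the charges are IAO charges, at B3LYP-D3(BJ)/def2-SVP. Read the two breaking bonds at the saddle point and you find an O2-C5 bond order of 0.21 at the transition state and a C5-C8 bond order of 0.30. Around them the ring has reorganised, with an O2-C4 bond order of 1.59, a C8-C7 bond order of 1.45 and a C7-C4 bond order of 1.17. For the two carbon-oxygen bonds outside the ring, the optimised structure has a C5-O10 bond order of 2.41 and a C8-O1 bond order of 1.97.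

What about the charges? Take the atom that leaves: the calculation has C5 with a charge of 0.47 e at the reactant end of the path and then C5 with a charge of 0.25 e at the transition state. Its neighbour in the ring has C8 with a charge of 0.29 e at the reactant end of the path and then C8 with a charge of 0.43 e at the transition state. The ring oxygen has O2 with a charge of -0.32 e at the reactant end of the path and then O2 with a charge of -0.42 e at the transition state.

Finally, how far along is the saddle point? Along the path the bonds change in one stage, and along the path O2-C5 changes before C5-C8. O2-C5 has covered 80% of the way to its product bond order at the transition state, and C5-C8 has covered 66% of the way to its product bond order. The two breaking bonds have made 73% of their change in bond order on average. The blind forecast that the transition state would be central does not hold: this is a late transition state.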